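The case opens with this structure: `C[O:2][c:6]1ccc[cH:3][c:1]1-[c:5]1[cH:7]c(-c2ccccc2O)nc(O)[c:8]1[C:10]#N`

The walk begins at the phenol ring, whose hydroxyl sits beside the bond to a six-membered ring containing one nitrogen atom. Inside that ring, the path runs from the carbon carrying the phenol ring through the nitrogen to a carbon bearing a second hydroxyl, and then on to C8 and C5. From C5, the bond to C1 leads out to a benzene ring carrying a methoxy group. A neural network potential named OrbMol v2 produced energies and structures. The moving part is C1-C5, the single bond between the two rings. The step is a biaryl-type turn through the plane. Of the four atoms beside the axis, C8 bears a cyano group, C7 bears a hydrogen, C6 bears a methoxy group and C3 bears a hydrogen. In the flat form C6 lines up with C7, and C3 with C8.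

The forecaster took this passage to be the kinder of the two flat forms, with the methoxy oxygen O2 facing H7, H3 facing the cyano carbon C10, and the far worse meeting of methoxy with cyano avoided. Each side then pressed a hydrogen against a slim group. The methyl of the methoxy group was taken to lie in the ring plane, pointing away from the central bond, while the linear cyano group was thought able to bend aside in plane, with a little buttressing from the neighbouring hydroxyl. The forecaster assigned the relief of strain to opened angles at C1 and C5, a stretched central bond and slightly buckled rings, and counted the conjugation gained in the flat form as a small repayment. Against that stood a favourable contact between the methoxy oxygen and the electron-poor cyano carbon in the twisted minimum, a contact lost on flattening. The forecast settled on a moderate barrier, well below that of two ortho methyl groups. The two ortho groups were also held to keep the rings well twisted at the start, short of perpendicular, as some conjugation persisted.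

Counting starts at the first minimum, in gas-phase electronic energy. The calculation places a saddle point 9.0 kcal/mol above the start. The barrier comes from a single starting conformer. The forecast of 8.0 kcal/mol for the barrier proved 1.0 kcal/mol too low. The end minus the start comes to 0.2 kcal/mol, and the two count as level.

The geometry comes next. At the start the twist of one ring against the other is about 55°, at the transition state 0°, at the end about 55°. The guess for the twist at the start, 61°, lay about 6° too wide. The torsion C6-C1-C5-C8 is 180° at the transition state. C1-C5 comes to 1.50 Å in the transition state, against 1.48 Å at the start and 1.48 Å at the end. The angle C1-C5-C8 is 121° at the start, 124° at the transition state and 121° at the end.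

The contacts complete the account. Where C6 passes C7, the nearest approach is O2···H7 at 1.93 Å. Where C3 passes C8, H3···C10 closes to 2.07 Å in the transition structure. Both belong to the single passage examined here. The potential mimics ωB97M-V with def2-TZVPD. This account of the motion stops at that passage. The passage with C6 facing C8 was not computed.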